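Let us put the step on the board and take our time with it: `COC(=O)[N-:8]/[N+:9](C)=[N:6]/C.CS[C:2]#[C:3]C>>COC(=O)[N:8]1[N:9](C)[N:6](C)[C:2](SC)=[C:3]1C`. The forecaster reasoned that N8, with its negative charge, would be the end to begin the bond-making. The step drawn here, read from left to right, is a 1,3-dipolar cycloaddition of an azimine to an alkyne. Partner A is `C/[N:6]=[N+:9](\C)[N-:8]C(=O)OC`, which bears N6, N8 and N9, and partner B is `C[C:3]#[C:2]SC`, which bears C2 and C3.

Let us read the drawing atom by atom. N9 stands between N6 and N8 in a chain of three nitrogens. N8 bears the ester group and the formal negative charge, N9 bears a methyl group and the formal positive charge, and N6 bears a methyl group and is drawn double to N9. On partner B, C2 bears the methylthio group and C3 bears a methyl group, with the triple bond between them. Two bonds form, N6-C2 and N8-C3, and the product has a five-membered ring made of N8, N9, N6, C2 and C3. In that ring C2-C3 is drawn as a double bond, and N6-N9 drops to a single bond.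

Now back to the forecaster's line of thought. The forecaster argued that the ester would spread the charge of N8 over its carbonyl group and leave that end softer. The forecaster reasoned that the methylthio group would polarize the triple bond. It thought that C2 could take up growing negative charge through the sulfur, so that a nucleophile should bond at C3, but it mistook the polarity: the methylthio group is a π donor, which makes C3 the nucleophilic end of the triple bond. The forecaster pictured N8 reaching for C3 and the imine end N6 then quenching the charge left on C2. From this pairing one would expect N8-C3 to be the further advanced bond at the transition state, and N6-C2 should lag at a greater length. The forecaster judged that both distances would remain well beyond a single bond. It concluded that the transition state would be neither early nor late but central. The forecaster argued that the ester-bearing N8 would be a poor polar match and would add to the barrier. It reasoned that the energetic dipole would pull the other way.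

Now we go to the saddle point itself. How long are the two new bonds there? The optimised structure has N6-C2 at 2.18 Å at the transition state. The forecast of 2.35 Å for N6-C2 came out 0.17 Å too long. Across the ring, the same structure has N8-C3 at 2.15 Å. The forecast of 2.15 Å for N8-C3 came out exactly right, which counts as a hit. For scale, the path ends with N6-C2 at 1.41 Å at the product end of the path and N8-C3 at 1.44 Å.

How far have these bonds come in electronic terms? Bond orders are Wiberg bond orders in the IAO basis and charges are IAO charges, at B3LYP-D3(BJ)/def2-SVP. The two new contacts carry an N6-C2 bond order of 0.32 at the transition state and an N8-C3 bond order of 0.31. And what of the bonds that were already there? In the calculation we read a C2-C3 bond order of 2.34, an N6-N9 bond order of 1.36 and an N9-N8 bond order of 1.21. Beside the bond orders we set the charges on two atoms. We find a charge of -0.32 e on N8 at the reactant end of the path and a charge of -0.25 e on N8 at the transition state. Next to these stand a charge of -0.05 e on C3 at the reactant end of the path and a charge of 0.01 e on C3 at the transition state.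

Let us turn the bond orders into progress. N6-C2 has made 30% of its change in bond order, and N8-C3 has made 31% of its change in bond order. On average the two forming bonds stand at 31% of their change in bond order. The path has a single stage, and along the path N8-C3 and N6-C2 change together. N8-C3 and N6-C2 are about equally far along at the transition state, with a synchronicity of 0.99 at the transition state. On the place of the saddle point along the path, the blind forecast that the transition state would be central does not hold: the saddle point is early.

What does it cost to reach this point? Unless something else is named, an energy here is an electronic energy at ωB97M-V/def2-TZVP on geometries from B3LYP-D3(BJ)/def2-SVP in the gas phase, and a barrier is counted from the complex of the two partners. We pull the two partners apart at the saddle point and ask what each has paid. The electronic distortion energy of partner A at B3LYP-D3(BJ)/def2-SVP in the gas phase, 8.0 kcal/mol, is smaller than that of partner B, 15.6 kcal/mol. Against that stands an electronic interaction energy of -16.1 kcal/mol between the two distorted partners at the transition state at B3LYP-D3(BJ)/def2-SVP in the gas phase. The 8.0 kcal/mol of electronic energy to distort partner A, the 15.6 kcal/mol of electronic energy to distort partner B and the electronic interaction energy of -16.1 kcal/mol between them add up to the barrier of 7.5 kcal/mol in electronic energy above the separated molecules at B3LYP-D3(BJ)/def2-SVP in the gas phase.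

What about the medium? Two continuum models go on the board. Going from the gas phase to the SMD (solvation model based on density) continuum model of toluene at B3LYP-D3(BJ)/def2-SVP, in electronic energy, raises the barrier, counted from the separated molecules, by 2.5 kcal/mol. Going from the gas phase to the SMD (solvation model based on density) continuum model of acetonitrile at B3LYP-D3(BJ)/def2-SVP, in electronic energy, raises the barrier, counted from the separated molecules, by 5.8 kcal/mol.

And where does the path end? The step as a whole comes with a reaction energy in electronic energy between the minima at the two ends of the path at ωB97M-V/def2-TZVP//B3LYP-D3(BJ)/def2-SVP in the gas phase that comes to -46.1 kcal/mol. The number we have been walking toward is a barrier in electronic energy above the complex of the two partners at ωB97M-V/def2-TZVP//B3LYP-D3(BJ)/def2-SVP in the gas phase that comes to 24.5 kcal/mol. The blind forecast of 17.0 kcal/mol for the barrier in electronic energy above the complex of the two partners at ωB97M-V/def2-TZVP//B3LYP-D3(BJ)/def2-SVP in the gas phase came out 7.5 kcal/mol too low.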